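`O=[C:8]=[CH:3]Br.COc1ccccc1[CH:4]=[O:5]`

Which bonds have to be made and broken between C3, C4, C8 and O5 in `O=[C:8]=[CH:3]Br.COc1ccccc1[CH:4]=[O:5]>>COc1ccccc1[C@@H:4]1[C@@H:3](Br)[C:8](=O)[O:5]1`?

As drawn, from left to right, this step is a [2+2] cycloaddition of a ketene with a carbonyl compound to a beta-lactone.

What are the two molecules on the left side? The first, `O=[C:8]=[CH:3]Br`, is bromoketene. Its central carbon is C8, and C3 is the ketene's other carbon, double-bonded to C8. The second, `COc1ccccc1[CH:4]=[O:5]`, is ortho-methoxybenzaldehyde. Its aldehyde carbon is C4, and O5 is the aldehyde oxygen, double-bonded to C4.

What stands on the right side? One molecule stands there, `COc1ccccc1[C@H]1OC(=O)[C@@H]1Br`, and it holds a four-membered ring.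

Which bonds are new on the product side? C3-C4 forms and joins a carbon of the ketene to the aldehyde carbon. C8-O5 forms and joins the ketene's central carbon to the aldehyde oxygen.

Which bonds are gone? As drawn, each of the two double bonds at the reacting atoms gives up its second bond. C3-C8 drops to a single bond, and C4-O5 drops to a single bond. Each of these two pairs of atoms stays bonded in the product.

What sits at the reacting atoms? The bromine atom sits on C3, and the ortho-methoxyphenyl ring sits on C4. In the drawn product, C3 and C4 are both stereocentres, each with its configuration written into the structure.

In this class two molecules become one; energies, geometries and harmonic frequencies alike come from B3LYP-D3(BJ)/def2-SVP, gas phase; for both reaction energies the reactant side's energy is taken off the product side's: a difference between the separate, relaxed molecules of the two sides; free energies are for ideal gases at 298.15 K, each species at 1 atm. For this step the calculation gives a reaction energy of -33.6 kcal/mol in electronic energy and of -16.6 kcal/mol in free energy: its correction is +17.0 kcal/mol. +13.9 kcal/mol is the entropy term by itself: two freely moving molecules have become one, which trades translation and rotation for vibration; the rest of the correction, +3.1 kcal/mol, is zero-point energy and thermal enthalpy. For the 22,021 computed steps of whatever class in which two molecules become one, the largest with 28 non-hydrogen atoms, the median of the corrections is +18.1 kcal/mol and four in five fall between +16.1 kcal/mol and +19.7 kcal/mol; without a class to go by, the estimate is the electronic reaction energy plus 18.1 kcal/mol, give or take 2.0 kcal/mol. That count is mostly of cycloadditions, though, and a whole class of any kind can lie outside its margin, often at about 15 kcal/mol. Narrowed to this class (383 counted steps) the median correction is +18.2 kcal/mol and four in five fall between +17.1 kcal/mol and +19.0 kcal/mol; this step lies under that range. To estimate the reaction energy in free energy of a further step of this class, add 18.2 kcal/mol to its electronic reaction energy and allow 1.1 kcal/mol (how far that range reaches from its median); the two margins come from how far the corrections scatter; the error of the level itself is in neither. On this step the coarser rule gives -15.5 kcal/mol against -16.6 kcal/mol computed: 1.1 kcal/mol apart, inside the coarser rule's margin of 2.0 kcal/mol. The class's rule yields -33.6 kcal/mol plus 18.2 kcal/mol, that is -15.4 kcal/mol, and leaves 1.2 kcal/mol to the computed -16.6 kcal/mol: outside the class's margin of 1.1 kcal/mol; on this step the rule by the count of molecules is the closer of the two.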